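How high is the barrier in this step on rhodium? Here is the step, start and end, as the calculation has it. `[RhH2+:5]<-1<-2(<-[OH]C)(<-[P:4](C)(C)CC[P:3]1(C)C)<-[CH:2](=[CH2:1]2)[C@H]1CC(C(=O)O)=C[C@@H](OC(C)C)[C@@H]1NC(C)=O>>[RhH+:5]<-1(<-[P:3](C)(CC[P:4]1(C)C)C)(<-[OH]C)[C@@H:2]([C@@H]1[C@H]([C@H](OC(C)C)C=C(C1)C(=O)O)NC(=O)C)[CH3:1]`

The step is a hydride shift from a cationic rhodium dihydride to the end carbon of a bound alkene. An arrow in the drawing shows a ligand atom that lends electrons to the metal, and arrows from neighbouring carbons stand together for one side-on hold. A neural network potential named OrbMol v2 yielded the geometries and energies.

Read the start from the metal outward. The ligands on Rh5 at the start include bis(dimethylphosphino)ethane and methanol. Besides H5, Rh5 carries a further hydrogen that stays in its place through the step, and it holds the alkene C2 and C1. That alkene hangs off a cyclohexene ring. Going round the ring from the carbon with the alkene, the next carbon bears an acetamide group, the one after it an isopropoxy group, and the ring double bond carries a carboxylic acid. The ring stereocentres keep their places from start to end, and the ring takes no part in the bond changes. The system holds one positive charge, and the counterion was left out.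

Few atoms move. C1-H5 forms while Rh5-H5 and Rh5-C1 turn into an agostic contact. In the end drawing, C2 sits on Rh5 by a single bond, and C1 has become a methyl end carrying the former H5.

The drawing leaves some matters open. Does the alkene have to turn before H5 can reach it? At the start the alkene is already lined up with the bond from Rh5 to H5. Watch the hydrogen on its way, the carbon it heads for, and the carbon that stays on the metal. Before the step Rh5-H5 is 1.58 Å, at the transition state 1.63 Å, after the step 1.85 Å. Rh5-C1 is 2.26 Å before the step, 2.24 Å at the saddle and 2.32 Å after the step. Before the step the angle Rh5-H5-C1 is 69°, at the transition state about 90°, after the step 97°. C2-C1 is 1.37 Å before the step, 1.42 Å at the transition state and 1.49 Å after the step. At the transition state Rh5-C2 is 2.13 Å, after the step 2.05 Å.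

Does H5 get free of the metal once it reaches C1? The drawing leaves it out, but at the end H5 and C1 are still held by Rh5, an agostic contact. After the step C1-H5 is 1.19 Å. The saddle-point length of C1-H5 is left out, as the method fixes it less well.

What do the phosphorus atoms do meanwhile? Rh5-P3 moves from 2.37 Å through 2.33 Å at the transition state to 2.24 Å, and before the step Rh5-P4 is 2.26 Å, at the saddle point 2.31 Å, after the step 2.36 Å.

Now the energies. OrbMol v2 approximates ωB97M-V/def2-TZVPD, and a small network taught at this level on like steps corrected the electronic energies. The electronic energies hold no zero-point energy, while a hydrogen moves in this step. Values are gas-phase electronic energy, measured from the starting form. To answer the opening question, the step costs a 5.9 kcal/mol barrier. The barrier is that of a single initial conformer. One arrangement of the ligands was computed. The end lies 1.7 kcal/mol above the start.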